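The drawing `C/[C:6](=[CH:2]/N)[CH:4](O)[CH:8]=O>>C/[C:6]([CH:2](N)[CH:8]=O)=[CH:4]\O` puts a formyl group, with C8 as its carbon, on C4, and C4 also bears a hydroxyl group and one hydrogen. The steps of its class are taken from two public data sets and computed anew: those in which the same pattern of bonds between the same elements forms, breaks and changes in order.

What I see in the reactant is an aldehyde with a carbon-carbon double bond one atom along from the carbon that holds it. C4 is a saturated carbon joined to C6 and C8. C6 bears a methyl group and carries the double bond to C2. C2 bears an amino group and one hydrogen, which makes this end of the molecule an enamine. The reactant therefore holds four functional pieces on a short chain: the aldehyde, the alcohol, the alkene and the amine.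

Comparing the two drawings, the formyl group changes carbon, from C4 to C2, and it stays whole, with its oxygen and its hydrogen on C8. The C4-C8 bond breaks. The C8-C2 bond forms. That is one bond made and one bond lost between carbons. The C4-C6 bond rises to a double bond, and the C6-C2 bond drops to a single bond. No hydrogen changes its place, and the oxygen of the hydroxyl group and the nitrogen of the amino group each stay on their own carbons. At the saddle point the reacting atoms C2, C4, C6 and C8 form a ring of four atoms.

The product is an enol: C4 now bears the hydroxyl group and its hydrogen on a double bond to C6, and C2 is a saturated carbon bearing the amino group and the formyl group.

Counted from the minimum at the reactant end of the path: electronic energies, gas phase, geometries from B3LYP-D3(BJ)/def2-SVP throughout. Between M06-2X/def2-TZVP and ωB97M-V/def2-TZVP this step's barrier moves by +1.7 kcal/mol: from 63.1 kcal/mol to 64.8 kcal/mol. That move has a median of +0.4 kcal/mol in its class (808 steps computed alike) and runs from -1.1 kcal/mol to +2.2 kcal/mol in eight of ten: this step lies inside that span. Between M06-2X/def2-TZVP and ωB97M-V/def2-TZVP the class's median move is small, +0.4 kcal/mol: on a next step of this class computed alike it is the allowance that counts: 1.8 kcal/mol around the barrier at M06-2X/def2-TZVP with the median added, as in eight of ten or more of these steps. This step's own sum, 63.5 kcal/mol, misses its barrier at ωB97M-V/def2-TZVP by 1.3 kcal/mol: within the allowance; with nothing added the two barriers lie 1.7 kcal/mol apart; this step is one of the 808 steps counted.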